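`C1C[C@H]([C@H:3]([OH:9])[CH3:7])O1`

A hydroxyl group and a methyl group sit on C3, which also carries one hydrogen and a bond to a ring carbon. That ring is an oxetane, with four atoms in all: three carbons and one oxygen. The ring carbon bonded to C3 is the one next to the ring oxygen. The step as drawn is `C1C[C@H]([C@H:3]([OH:9])[CH3:7])O1>>[CH4:7].C1C[C@H]([CH:3]=[O:9])O1`. By its class are meant the steps of two public data sets, computed anew, that share its pattern of bonds formed, broken and changed in order between the same elements.

What are the molecules on each side? The reactant `[CH3:7][C@@H:3]([OH:9])[C@H]1CCO1` is a secondary alcohol, with O9 as its hydroxyl oxygen, H9 as its hydroxyl hydrogen and C7 as its methyl carbon. Two molecules come from this one: methane `C` and the aldehyde `O=C[C@H]1CCO1`. Every species as drawn is neutral, with no formal charge on any atom.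

Which bonds change? C7-C3 breaks, and O9-H9 breaks in the same step. C7-H9 forms, and C3-O9 rises to a double bond. One bond forms, two break, and one changes its order.

What does each reacting atom bear in the products? C7 carries four hydrogens, the former H9 among them. C3 is now the aldehyde carbon, bearing O9, one hydrogen and the ring carbon, while O9 is bonded to C3 alone.

What shape do the reacting atoms take at the saddle point? C3, C7, H9 and O9 form a ring of four atoms there, running from C3 to C7, on to H9, on to O9 and back to C3.

What happens to the rest of the molecule? No bond of the oxetane stands among those that change. The ring carbon next to C3 is a stereocentre on both sides as drawn, whereas C3 is a stereocentre in the reactant alone.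

On geometries from B3LYP-D3(BJ)/def2-SVP throughout: electronic energies in the gas phase, with barriers from the minimum at the reactant end of the path. Between B3LYP/def2-SVP and B3LYP-D3(BJ)/def2-SVP this step's barrier moves by 0.0 kcal/mol: from 89.8 kcal/mol to 89.8 kcal/mol. That move has a median of 0.0 kcal/mol in its class (194 steps computed alike) and runs from -0.4 kcal/mol to +0.4 kcal/mol in eight of ten: this step lies inside that span. The class's median move, 0.0 kcal/mol, is small: what counts on a next step of this class computed alike is the allowance: the barrier at B3LYP/def2-SVP with the median added came within 0.4 kcal/mol of the barrier at B3LYP-D3(BJ)/def2-SVP in eight of ten or more of these steps. For this step the sum is 89.8 kcal/mol and the barrier at B3LYP-D3(BJ)/def2-SVP 89.8 kcal/mol: 0.0 kcal/mol apart, within the allowance; with nothing added the two barriers lie 0.0 kcal/mol apart; this step is one of the 194 steps counted.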